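Which bonds have to be made and broken in `C1CC12[CH:1]=[CH:8][CH:3]=[CH:7]2.C[C:2](C1CC1)=[S:9]>>C[C@@:2]1(C2CC2)[C@H:1]2C3(CC3)[C@H:7]([CH:3]=[CH:8]2)[S:9]1`, and how far does its barrier depend on the kind of calculation?

The step drawn here, read from left to right, is a hetero-Diels-Alder reaction of a diene with a thiocarbonyl compound.

C1-C2 and C7-S9 are the two bonds to be made, each joining an end of the diene to an end of the carbon-sulfur double bond. Breaking here means double bonds becoming single: C1-C8 drops to a single bond, C3-C7 drops to a single bond, and C2-S9 drops to a single bond, while C8-C3, the link between the two double bonds of the diene, rises to a double bond. The diene is a five-membered carbon ring holding C1, C8, C3 and C7; its fifth ring carbon, joined to both C1 and C7, is also a member of a cyclopropane ring. In the thiocarbonyl partner, C2 bears a methyl group and a cyclopropyl group beside S9. New in the product is a six-membered ring of C1, C2, S9, C7, C3 and C8, bridged across C1 and C7 by that shared carbon; C2 now bears C1 and S9 beside its two groups, and C7 bears S9.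

Counted from the separated molecules: electronic energies, gas phase, geometries from B3LYP-D3(BJ)/def2-SVP throughout. 14.2 kcal/mol at M06-2X/def2-TZVP, 13.7 kcal/mol at ωB97M-V/def2-TZVP: this step's barrier moves by -0.5 kcal/mol between the two. In its class 148 steps are computed alike, median move +0.6 kcal/mol; the middle eight tenths reach from -0.5 kcal/mol to +1.2 kcal/mol: this step lies at the lower edge of that span. The allowance is larger than the size of the class's median move, +0.6 kcal/mol, and carries more weight; the class's median added to the barrier at M06-2X/def2-TZVP estimates the barrier at ωB97M-V/def2-TZVP for a next step computed alike, 1.1 kcal/mol being the allowance: it held in eight of ten or more of these steps. Taken as it is, this step's barrier at M06-2X/def2-TZVP misses the one at ωB97M-V/def2-TZVP by 0.5 kcal/mol; adding the median gives 14.8 kcal/mol and leaves 1.1 kcal/mol: within the allowance; for this one step adding the median widens the miss. The 148 steps counted include this step.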